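How high is the barrier of this step, and from where do we count it?

Let us begin with the step as drawn: `CC[S@@:8]([CH2:3][CH3:9])=[N:4]C(=O)COC(C)=O>>[CH2:9]=[CH2:3].CC[S:8][NH:4]C(=O)COC(C)=O`. S8 carries two ethyl groups and a double bond to N4. N4 also carries an acyl group, and that group ends in an acetate ester. One ethyl group reacts: C3 is bonded to S8, C9 is bonded to C3, and H9 sits on C9. H9-N4 forms, while H9-C9 and C3-S8 break, and C9-C3 gains double-bond character.

As drawn, from left to right, this step is a syn elimination of a sulfilimine over five centres, the nitrogen taking the beta hydrogen, giving an alkene and a sulfenamide.

From the structures, one would expect the barrier to hang on how basic N4 is and how easily C3-S8 lets go. The forecaster reasoned that the polarized sulfur-nitrogen bond would make N4 a reasonable internal base. The forecaster thought that the acyl group would pull density away from N4 and would make the proton transfer harder. It assumed that an alkene without conjugating groups would get no extra help at C3 or C9.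

For the reaction energy, the forecaster reasoned that two sigma bonds would be traded for a carbon-carbon pi bond and the H9-N4 bond. It argued that the sulfur-nitrogen double bond would relax to a single bond, with the nitrogen lone pair delocalized into the acyl carbonyl. It concluded that this relaxation would compensate for the weak pi bond and that losing C3-S8 would not be severe.

Now to the height of the climb. Every figure needs its convention: energies are given in electronic energy at ωB97M-V/def2-TZVP//B3LYP-D3(BJ)/def2-SVP in the gas phase and a barrier is counted from the reactant at its lowest located minimum, unless something else is named. The calculation arrives at a barrier of 36.5 kcal/mol at ωB97M-V/def2-TZVP//B3LYP-D3(BJ)/def2-SVP in the gas phase, in electronic energy, above the reactant at its lowest located minimum.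

The blind forecast of 27.0 kcal/mol for the barrier in electronic energy above the reactant at its lowest located minimum at ωB97M-V/def2-TZVP//B3LYP-D3(BJ)/def2-SVP in the gas phase came out 9.5 kcal/mol too low.

The count can also begin at a second starting point, and for that one the same saddle point has a barrier of 34.1 kcal/mol at ωB97M-V/def2-TZVP//B3LYP-D3(BJ)/def2-SVP in the gas phase, in electronic energy, above the minimum at the reactant end of the path.

Next comes the level of theory. Keeping the structures of the saddle point and of the minima on both sides as B3LYP-D3(BJ)/def2-SVP gave them, the barrier in electronic energy above the reactant at its lowest located minimum in the gas phase is 25.3 kcal/mol at B3LYP-D3(BJ)/def2-SVP, 28.8 kcal/mol at B3LYP/6-31G(d), 28.6 kcal/mol at B3LYP-D3(BJ)/6-31G(d), 33.0 kcal/mol at M06-2X/6-31G(d) and 36.5 kcal/mol at ωB97M-V/def2-TZVP. Taking the shifts one at a time, going from B3LYP-D3(BJ)/def2-SVP to B3LYP/6-31G(d)//B3LYP-D3(BJ)/def2-SVP, in electronic energy in the gas phase, raises the barrier, counted from the reactant at its lowest located minimum, by 3.5 kcal/mol. Likewise, going from B3LYP-D3(BJ)/def2-SVP to B3LYP-D3(BJ)/6-31G(d)//B3LYP-D3(BJ)/def2-SVP, in electronic energy in the gas phase, raises the barrier, counted from the reactant at its lowest located minimum, by 3.3 kcal/mol. For the remaining functional on that basis set, going from B3LYP-D3(BJ)/def2-SVP to M06-2X/6-31G(d)//B3LYP-D3(BJ)/def2-SVP, in electronic energy in the gas phase, raises the barrier, counted from the reactant at its lowest located minimum, by 7.7 kcal/mol.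

Finally, where does the step lead? The path ends with a -0.9 kcal/mol reaction energy at ωB97M-V/def2-TZVP//B3LYP-D3(BJ)/def2-SVP in the gas phase, in electronic energy, between the minima at the two ends of the path. The geometry's level has a -7.5 kcal/mol reaction energy at B3LYP-D3(BJ)/def2-SVP in the gas phase, in electronic energy, between the minima at the two ends of the path. The products, once apart, have a 6.1 kcal/mol reaction energy at ωB97M-V/def2-TZVP//B3LYP-D3(BJ)/def2-SVP in the gas phase, in electronic energy, between the separate, relaxed molecules of the two sides.

The blind forecast of 2.0 kcal/mol for the reaction energy in electronic energy between the separate, relaxed molecules of the two sides at ωB97M-V/def2-TZVP//B3LYP-D3(BJ)/def2-SVP in the gas phase came out 4.1 kcal/mol too low.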